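Start with the drawing, and with the groups on the reacting atoms: `[CH2:9]=[CH:6][CH:5]=[O:2].CCO[CH:8]=[CH2:3]>>CCO[C@@H:8]1[O:2][CH:5]=[CH:6][CH2:9][CH2:3]1`. As drawn, from left to right, this step is a hetero-Diels-Alder reaction of a heterodiene with an alkene. Which groups do you find? On the left stands acrolein, whose chain runs C9, C6, C5, O2 and carries its aldehyde group at the C5 end, with C9 a methylene end. Beside it stands ethyl vinyl ether, whose C8 bears the ethoxy group, with C3 a methylene end. And on the right? One molecule, `CCO[C@H:8]1[CH2:3][CH2:9][CH:6]=[CH:5][O:2]1`, with a ring of six atoms: O2, C5, C6, C9, C3 and C8. What is new there? Two bonds form, C9-C3 and O2-C8. What is gone? C9-C6 drops to a single bond, C5-O2 drops to a single bond, and C3-C8 drops to a single bond, while C6-C5 rises to a double bond. C8 now holds two oxygens, O2 and the ethoxy oxygen, and you see it drawn as a stereocentre. The comparison is of electronic energies in the gas phase; both levels are run on one set of geometries, from B3LYP-D3(BJ)/def2-SVP; by reaction energy is meant the difference between the separate, relaxed molecules of the two sides. The reaction energy of this step is -28.5 kcal/mol at B3LYP/def2-SVP, -34.3 kcal/mol at B3LYP-D3(BJ)/def2-SVP; that is a shift of -5.8 kcal/mol. Among the 174 steps counted for this class, the median shift is -6.8 kcal/mol, with eight of ten between -8.8 kcal/mol and -5.6 kcal/mol; this step, one of those counted, lies inside that span. Given a further step of the class, take 6.8 kcal/mol off its reaction energy at B3LYP/def2-SVP to estimate the one at B3LYP-D3(BJ)/def2-SVP, allowing 2.0 kcal/mol (how far that span reaches from its median); it is the shift's spread that the margin measures: how near either level comes to the true value is another matter. This step by the rule: -28.5 kcal/mol less 6.8 kcal/mol comes to -35.3 kcal/mol, where B3LYP-D3(BJ)/def2-SVP gives -34.3 kcal/mol, 1.0 kcal/mol away, inside the margin.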